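What could the forecaster see? It saw the structures, the bonds that change, the level of theory and the medium. It saw no number of the calculation. I start where it started, with the drawing.

The step as drawn is `CO/[CH:2]=[CH:1]/[CH:6]=[CH2:4].Clc1ccccc1[CH:5]=[O:8]>>CO[C@H:2]1[CH:1]=[CH:6][CH2:4][C@H:5](c2ccccc2Cl)[O:8]1`. As drawn, from left to right, this step is a hetero-Diels-Alder reaction of a diene with a heterodienophile. Partner A is `[CH2:4]=[CH:6]/[CH:1]=[CH:2]/OC`, which bears C1, C2, C4 and C6, and partner B is `[O:8]=[CH:5]c1ccccc1Cl`, which bears C5 and O8.

I read the labels first. In partner A, C2 carries the methoxy group and is double-bonded to C1. C1 is joined to C6, and C6 is double-bonded to C4, the unsubstituted end. In partner B, C5 is the carbonyl carbon and O8 is its oxygen. C5 also carries a benzene ring with a chlorine beside the point of attachment.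

Now I walk round the product. C2 is joined to C1, C1 to C6, C6 to C4, C4 to C5, C5 to O8, and O8 back to C2. The product ring holds six atoms. Partner A brings four of them and partner B brings two. Two bonds form: C4-C5 and C2-O8. C6-C1 rises to a double bond. C1-C2 and C4-C6 each drop to a single bond. C5-O8 drops to a single bond as well. That is all the drawing tells me, and I commit to it.

Next I retell the forecast, before I touch a number. The forecaster reasoned that the methoxy group would push density to C4. It expected C4 to attack the electrophilic carbonyl carbon C5. The forecaster concluded that C4-C5 should be fairly short at the transition state. In the forecaster's view C2-O8 would be long. The forecaster thought that an unactivated aldehyde and a merely alkoxy-substituted diene would react sluggishly. It expected the polarization between the partners to ease that climb. The forecaster concluded that the transition state would be early. It reasoned that the long oxygen bond would point that way.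

Now I turn to the calculation. The transition state is the exo one. It has a single imaginary frequency of 519i cm-1. The path runs in one stage.

How high is the climb? I fix the terms before I answer: unless something else is named, barriers are counted from the separated molecules and given in electronic energy, in the gas phase, at ωB97M-V/def2-TZVP//B3LYP-D3(BJ)/def2-SVP. A first figure is a barrier of 14.5 kcal/mol in electronic energy above the separated molecules at B3LYP-D3(BJ)/def2-SVP in the gas phase. What does that figure consist of? The 27.6 kcal/mol of electronic energy to distort partner A, the 14.5 kcal/mol of electronic energy to distort partner B and the electronic interaction energy of -27.6 kcal/mol between them add up to the barrier of 14.5 kcal/mol in electronic energy above the separated molecules at B3LYP-D3(BJ)/def2-SVP in the gas phase. I compare the two partners on their bending costs: the electronic distortion energy of partner B at B3LYP-D3(BJ)/def2-SVP in the gas phase, 14.5 kcal/mol, is smaller than that of partner A, 27.6 kcal/mol. The figure I carry forward is a barrier of 18.7 kcal/mol in electronic energy above the separated molecules at ωB97M-V/def2-TZVP//B3LYP-D3(BJ)/def2-SVP in the gas phase. The blind forecast of 24.0 kcal/mol for the barrier in electronic energy above the separated molecules at ωB97M-V/def2-TZVP//B3LYP-D3(BJ)/def2-SVP in the gas phase came out 5.3 kcal/mol too high.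

The geometry comes next, one forming bond at a time. I take the carbon-carbon bond, and the optimised structure has a C4-C5 distance of 2.02 Å at the transition state. The forecast of 2.05 Å for C4-C5 came out 0.03 Å too long, which counts as a hit. I move on to the carbon-oxygen bond, where I find a C2-O8 distance of 2.06 Å. The forecast of 2.45 Å for C2-O8 came out 0.39 Å too long.

I follow the path on to the product. The ring there has a C4-C5 distance of 1.53 Å at the product end of the path and a C2-O8 distance of 1.41 Å. The whole step carries a reaction energy that comes to -30.5 kcal/mol in electronic energy between the separate, relaxed molecules of the two sides at ωB97M-V/def2-TZVP//B3LYP-D3(BJ)/def2-SVP in the gas phase.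

I go back to the separate partners and their frontier orbitals. Partner A has the HOMO of partner A at -5.8 eV at B3LYP-D3(BJ)/def2-SVP and the LUMO of partner A at -0.5 eV at B3LYP-D3(BJ)/def2-SVP. Partner B has the HOMO of partner B at -7.2 eV at B3LYP-D3(BJ)/def2-SVP and the LUMO of partner B at -2.2 eV at B3LYP-D3(BJ)/def2-SVP. I set the two pairings side by side: the gap from the HOMO of partner A to the LUMO of partner B at B3LYP-D3(BJ)/def2-SVP, 3.6 eV, is smaller than the gap from the HOMO of partner B to the LUMO of partner A at B3LYP-D3(BJ)/def2-SVP, 6.7 eV.

Does charge pass between the partners on the way up? I need a definition for that: by bond order is meant the Wiberg bond order in the IAO basis, by charge the IAO charge, at B3LYP-D3(BJ)/def2-SVP. Partner A has given up 0.31 e of charge at the transition state, and partner B has taken up 0.31 e of charge at the transition state.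

The last question is the look of the transition state. I begin with the forming bonds, which show C4-C5 with a bond order of 0.50 at the transition state and C2-O8 with a bond order of 0.30. The bonds of the old skeleton show C6-C1 with a bond order of 1.48, C4-C6 with a bond order of 1.36 and C1-C2 with a bond order of 1.32. The carbonyl bond stands at C5-O8 with a bond order of 1.39.

I want these as progress. C4-C5 stands at 50% of its change in bond order. C2-O8 stands at 32% of its change in bond order. C4-C5 is further along than C2-O8 at the transition state. The structure has a synchronicity of 0.77 at the transition state. I check the motion along the saddle too: C4-C5 makes up 77% of the stretching of the two forming bonds in the imaginary mode. The two forming bonds have made 41% of their change in bond order on average at the transition state. The blind forecast that the transition state would be early does not hold: the saddle point is central.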